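Let us put the step on the board: `C1CC[CH:3]=[N+:2]([O-:8])C1.C[N:7]=[CH2:5]>>C[N:7]1[C@H:3]2CCCC[N:2]2[O:8][CH2:5]1`.

Start on the left partner. C3 carries one hydrogen and one ring methylene, and it is double-bonded to N2. N2 bears a formal positive charge, and a second ring methylene ties it back into the ring. O8 bears a formal negative charge and is bonded to N2 alone. That ring holds six atoms, five carbons and one nitrogen. Now the right partner. N7 carries a methyl group and is double-bonded to C5, and C5 is a methylene end with two hydrogens.

We read across the arrow. Two bonds form, C3-N7 and O8-C5. C3-N2 drops to a single bond, and N7-C5 drops to a single bond too. In the drawn product, N2 and O8 carry no formal charge, O8 stands between N2 and C5, and N7 stands between C3 and C5. N7 keeps its methyl group, and C3 keeps its hydrogen and is drawn as a stereocentre. The new ring has five atoms and shares C3-N2 with the old ring.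

The step drawn here, read from left to right, is a 1,3-dipolar cycloaddition of a nitrone to an imine.

Two matters stay open: where the transition state lies on the path, and in what order the two new bonds change. We fix our terms, then we walk the path. Bond orders are Wiberg bond orders in the IAO basis. The level is B3LYP-D3(BJ)/def2-SVP in the gas phase and the energies are given in electronic energy, unless something else is named; a barrier is counted from the complex of the two partners.

Our eyes go to the gap between C3 and N7, and to the gap between O8 and C5. In the calculation, 1% into the stretch of the path in which the bonds change, the electronic energy at B3LYP-D3(BJ)/def2-SVP in the gas phase stands at 3.0 kcal/mol above the complex of the two partners; C3-N7 is 2.66 Å long (bond order 0.04), O8-C5 is 2.52 Å long (0.08).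

Where on the stretch does the transition state lie? The transition state comes at 57% of the stretch of the path in which the bonds change.

How high is that saddle point? The climb to it comes out as a barrier of 13.7 kcal/mol in electronic energy above the complex of the two partners at B3LYP-D3(BJ)/def2-SVP in the gas phase. Beside it stands a barrier of 14.3 kcal/mol in electronic energy above the complex of the two partners at ωB97M-V/def2-TZVP//B3LYP-D3(BJ)/def2-SVP in the gas phase.

Do the two new bonds change together or one after the other? Along the path O8-C5 and C3-N7 change together.

And how do O8-C5 and C3-N7 stand against each other at the saddle point itself? At the transition state, O8-C5 and C3-N7 are about equally far along.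

We turn to C3-N7 and O8-C5 once more, on the other side of the saddle point. In the computed path, 97% into the stretch of the path in which the bonds change, the electronic energy at B3LYP-D3(BJ)/def2-SVP in the gas phase stands at 9.7 kcal/mol below the complex of the two partners; C3-N7 is 1.60 Å long (bond order 0.88), O8-C5 is 1.52 Å long (0.89).

The point at 97% of that stretch is not the path's end: its energy stands 7.0 kcal/mol above the minimum at the product end of the path. The step as drawn carries a -16.7 kcal/mol reaction energy in electronic energy between the minima at the two ends of the path at B3LYP-D3(BJ)/def2-SVP in the gas phase.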